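Two phenyl groups stand on the ring of the reactant in the reaction as drawn, `c1ccc([C:5]2=[N:8][C@H:3](c3ccccc3)[CH2:7]2)cc1>>c1ccc([C:5](/[N:8]=[CH:3]/c2ccccc2)=[CH2:7])cc1`.

As drawn, from left to right, this step is a four-electron ring opening of a 1-azetine.

The reactant is a four-membered ring of three carbons and one nitrogen, and the ring holds one carbon-nitrogen double bond. Read round the ring, the atoms are C5, N8, C3 and C7, and C7 is bonded to C5. C5 is doubly bonded to N8, bears one of the phenyl groups and carries no hydrogen. N8 has a single bond to C3 and carries no substituent. C3 bears the second phenyl group and one hydrogen, and it is the one stereocentre of the molecule. C7 is a methylene group with two hydrogens, bonded to both C3 and C5. The two phenyl-bearing carbons therefore flank N8 on one side of the ring and flank the methylene group on the other.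

Every bond of the ring changes in this step. C3-C7 breaks, and this is the one bond that is lost outright. In the same step, C5-C7 rises to a double bond, N8-C3 rises to a double bond, and C5-N8 drops to a single bond. All hydrogens stay on the carbons that bear them in the reactant, and each phenyl group stays on its carbon, so the product is an isomer of the reactant. The product is an open chain with C7 as its terminal methylene group. C3 is now a doubly bonded carbon and has ceased to be a stereocentre. The new N8-C3 double bond is drawn trans, with C5 and the phenyl group of C3 on opposite sides.

In this class one molecule passes through the saddle point; level, geometries and harmonic frequencies: B3LYP-D3(BJ)/def2-SVP, gas phase; both barriers count from the reactant at its lowest located minimum. The energy that vibrations keep at absolute zero, the zero-point energy, differs between starting point and saddle point: that difference is added. In electronic energy 26.8 kcal/mol, with zero-point energy 25.2 kcal/mol: this reaction's correction comes to -1.6 kcal/mol. In the 329 reactions counted for this class the median correction is -1.8 kcal/mol, four in five from -2.1 kcal/mol to -1.5 kcal/mol. Taking 1.8 kcal/mol off the electronic barrier of each of these reactions gave the one with zero-point energy to within 0.3 kcal/mol in at least four cases in five: the margin to keep. Here: 26.8 kcal/mol less 1.8 kcal/mol leaves 25.0 kcal/mol, against 25.2 kcal/mol computed: 0.2 kcal/mol apart, inside the margin.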